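Take the reacting atoms of `C/[N:5]=[N+:2](\C)[N-:6]c1ccccc1` in turn. N5 carries a methyl group and is double-bonded to N2, which carries another methyl group and the formal positive charge. N6 carries the phenyl group and the formal negative charge. And what about the partner, `[CH2:3]=[CH2:1]`? Its C1 and C3 are two unsubstituted methylene ends, joined by a double bond. You can read the whole reaction as drawn: `C/[N:5]=[N+:2](\C)[N-:6]c1ccccc1.[CH2:3]=[CH2:1]>>C[N:5]1[N:2](C)[N:6](c2ccccc2)[CH2:1][CH2:3]1`. As drawn, from left to right, this step is a 1,3-dipolar cycloaddition of an azimine to an alkene.

Which bonds change? Two bonds form: N5-C3 and N6-C1. The outer nitrogens of the chain N5, N2, N6 are the atoms that take up the two carbons. N5-N2 drops to a single bond, and C3-C1 drops to a single bond.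

What is new in `C[N:5]1[N:2](C)[N:6](c2ccccc2)[CH2:1][CH2:3]1`? You now have a saturated five-membered ring of three nitrogens and two carbons. N5 and N2 each bear a methyl group in that ring, N6 bears the phenyl group, C1 and C3 are methylene groups, and every ring atom is neutral as drawn.

In this class two molecules meet at the saddle point; level, geometries and harmonic frequencies: B3LYP-D3(BJ)/def2-SVP, gas phase; both barriers count from the separated molecules. To the electronic barrier is added the change in zero-point energy, the energy that a molecule's vibrations keep even at absolute zero. This step's barrier goes from 5.6 kcal/mol in electronic energy to 7.7 kcal/mol with zero-point energy: by +2.1 kcal/mol. Over 198 counted steps of the class: a median correction of +1.6 kcal/mol, +1.2 kcal/mol to +2.0 kcal/mol for four in five; this step's correction lies over that range. With 1.6 kcal/mol added, the electronic barrier met the barrier with zero-point energy within 0.4 kcal/mol in at least four of five counted steps; the same serves for a further step of the class. For this step the sum is 7.2 kcal/mol, the computed barrier 7.7 kcal/mol: a gap of 0.5 kcal/mol, outside the margin.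

How often such an estimate holds was counted on some computed cases of the class; for further cases it may hold less often.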